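The forecaster in this case had the structures, the bonds that change, the level, the medium and the question before it, and it had no number of the calculation. The step in front of it was `CC[N+:6](=[CH2:3])[O-:8].CCCC[C:5]#[CH:1]>>CCCC[C:5]1=[CH:1][O:8][N:6](CC)[CH2:3]1`. The step drawn here, read from left to right, is a 1,3-dipolar cycloaddition of a nitrone to an alkyne. Partner A is `[CH2:3]=[N+:6]([O-:8])CC`, which bears C3, N6 and O8, and partner B is `[CH:1]#[C:5]CCCC`, which bears C1 and C5.

What the drawing offers can be read off directly. C3 is the methylene end of partner A and carries two hydrogens. N6 bears an ethyl group and the formal positive charge, and O8 carries the formal negative charge. In partner B, C1 is the terminal carbon of the triple bond, and C5 bears the butyl chain. Two bonds form, C3-C5 and O8-C1, and they close a five-membered ring of C3, N6, O8, C1 and C5. The oxygen therefore ends up on the terminal carbon, and the methylene end on the carbon that bears the chain. In the ring, C3-N6 drops to a single bond, and C5-C1 is drawn double where partner B has it triple.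

The forecaster reasoned that partner B carried no group to polarize the triple bond. It expected a mediocre match of the frontier orbitals. The forecaster argued that partner B would have to bend out of its linear geometry and give up pi stabilization. The forecaster concluded that these points would fix the height of the barrier above the complex. On the lengths, the forecaster reasoned that the butyl group would stand in the way at C5. It reasoned that the oxygen end would be the more electron-rich terminus. The forecaster expected O8-C1 to be slightly shorter than C3-C5 at the transition state. The forecaster judged the reaction to be moderately exothermic and neither partner to be strongly polarized. It concluded that the transition state would be central.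

Now to the calculation. Throughout, the level is ωB97M-V/def2-TZVP//B3LYP-D3(BJ)/def2-SVP in the gas phase, the energies are given in electronic energy and a barrier is counted from the complex of the two partners, unless something else is named. In the calculation, the path runs in one stage. The frontier orbitals of partner A come first, with the HOMO of partner A at -6.1 eV at B3LYP-D3(BJ)/def2-SVP and the LUMO of partner A at -0.7 eV at B3LYP-D3(BJ)/def2-SVP. Partner B has the HOMO of partner B at -7.3 eV at B3LYP-D3(BJ)/def2-SVP and the LUMO of partner B at 1.1 eV at B3LYP-D3(BJ)/def2-SVP. Pairing these levels across the two molecules, the gap from the HOMO of partner B to the LUMO of partner A at B3LYP-D3(BJ)/def2-SVP, 6.6 eV, is smaller than the gap from the HOMO of partner A to the LUMO of partner B at B3LYP-D3(BJ)/def2-SVP, 7.2 eV.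

Reaching the saddle point has a price for each molecule: the electronic distortion energy of partner A at B3LYP-D3(BJ)/def2-SVP in the gas phase, 12.3 kcal/mol, is larger than that of partner B, 10.6 kcal/mol. Set against that cost is an electronic interaction energy of -12.2 kcal/mol between the two distorted partners at the transition state at B3LYP-D3(BJ)/def2-SVP in the gas phase. One measure of the climb is a barrier of 10.8 kcal/mol above the separated molecules, in electronic energy at B3LYP-D3(BJ)/def2-SVP in the gas phase. The other measure is a barrier of 20.7 kcal/mol above the complex of the two partners, in electronic energy at ωB97M-V/def2-TZVP//B3LYP-D3(BJ)/def2-SVP in the gas phase. The blind forecast of 17.0 kcal/mol for the barrier in electronic energy above the complex of the two partners at ωB97M-V/def2-TZVP//B3LYP-D3(BJ)/def2-SVP in the gas phase was 3.7 kcal/mol too low. The path as a whole comes to a reaction energy of -42.3 kcal/mol between the minima at the two ends of the path, in electronic energy at ωB97M-V/def2-TZVP//B3LYP-D3(BJ)/def2-SVP in the gas phase.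

The geometry of the saddle point comes next. On the side of the methylene end, the optimised structure has C3-C5 at 2.16 Å at the transition state. The forecast of 2.25 Å for C3-C5 was 0.09 Å too long, which counts as a hit. Across the ring, on the oxygen side, the same structure has O8-C1 at 2.12 Å. The forecast of 2.15 Å for O8-C1 was 0.03 Å too long, which counts as a hit. For reference, the path ends with C3-C5 at 1.51 Å at the product end of the path and O8-C1 at 1.36 Å.

Lengths alone leave open how much bonding is present at the saddle point, and a second measure is needed. By bond order is meant the Wiberg bond order in the IAO basis, by charge the IAO charge, at B3LYP-D3(BJ)/def2-SVP. For the two new bonds, the bond order of C3-C5 at the transition state, 0.36, and that of O8-C1, 0.33, are about the same. Within the old framework of the two molecules, the saddle point carries a C3-N6 bond order of 1.39 at the transition state, a C5-C1 bond order of 2.48 and an N6-O8 bond order of 1.23. Measured along the whole path, C3-C5 stands at 36% of its change in bond order, and O8-C1 stands at 29% of its change in bond order. On average the two forming bonds stand at 33% of their change in bond order. The blind forecast that the transition state would be central does not hold: the transition state is early.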